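The bonds that have to be made in `CC[C:6](C)=[N+:5]=[N-:1].CC[C:2]#[CH:7]>>CC[C@@:6]1(C)[N:5]=[N:1][C:2](CC)=[CH:7]1` are C6-C7 and N1-C2, and the bonds that have to give up order are C6-N5 and C7-C2. As drawn, from left to right, this step is a 1,3-dipolar cycloaddition of a diazo compound to an alkyne. The diazo compound, `CC[C:6](C)=[N+:5]=[N-:1]`, carries its diazo group on C6, a carbon that also bears one methyl group and one ethyl group and has no hydrogen. As drawn, C6 is double-bonded to N5, N5 carries a formal positive charge, and the terminal atom N1 carries a formal negative charge. The alkyne, `[CH:7]#[C:2]CC`, is a terminal one: C7 bears a hydrogen, C2 bears an ethyl group, and a triple bond joins the two. Each end of the diazo unit pairs with one end of that triple bond: C6 with C7, the carbon bearing the hydrogen, and N1 with C2, the carbon bearing the ethyl group. At the saddle point the reacting atoms C6, N5, N1, C2 and C7 form a ring of five atoms. C6-N5 drops to a single bond, and C7-C2 drops to a double bond. N5-N1 is drawn as a double bond in the diazo compound and again in the product. The product, `CC[C:2]1=[CH:7][C@@:6](C)(CC)[N:5]=[N:1]1`, is a neutral five-membered ring with both formal charges gone. In it C6 bears the methyl group, the ethyl group, N5 and C7, and is a stereocentre, drawn as one enantiomer. On geometries from B3LYP-D3(BJ)/def2-SVP throughout: electronic energies in the gas phase, with barriers from the separated molecules. This step's barrier reads 8.9 kcal/mol at B3LYP-D3(BJ)/def2-SVP and 11.2 kcal/mol at B3LYP-D3(BJ)/def2-TZVP, a move by +2.3 kcal/mol. Eight of ten of the 226 steps of its class computed alike show a move between +1.8 kcal/mol and +4.6 kcal/mol, with a median of +2.8 kcal/mol: this step lies inside that span. In eight of ten or more of these steps the class's median, added to the barrier at B3LYP-D3(BJ)/def2-SVP, gave the barrier at B3LYP-D3(BJ)/def2-TZVP to within 1.8 kcal/mol: on a next step of the class computed alike allow for that much. For this step the sum is 11.7 kcal/mol and the barrier at B3LYP-D3(BJ)/def2-TZVP 11.2 kcal/mol: 0.5 kcal/mol apart, within the allowance.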